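Same two molecules, two ways to join them. I start from `CC(C)(C(F)(F)F)[C:6]#[CH:5]` and `C[S:8][OH:7]`. The triple bond sits between C5 and C6. C5 carries one hydrogen. C6 carries the quaternary carbon with its two methyl groups and the trifluoromethyl group. In the other molecule S8 holds a methyl group and O7, and O7 holds H7. H7 has to leave O7, and S8 has to find a carbon. The open choice is which carbon gets which.

One way is `CC(C)(C(F)(F)F)[C:6]#[CH:5].C[S:8][OH:7]>>CC(C)(C(F)(F)F)[C:6](=[CH2:5])[S@@:8](C)=[O:7]`. S8 goes to C6 and H7 goes to C5. The C5-H7 and C6-S8 bonds form, and O7-H7 breaks. The rival way is `CC(C)(C(F)(F)F)[C:6]#[CH:5].C[S:8][OH:7]>>CC(C)(C(F)(F)F)/[CH:6]=[CH:5]/[S@:8](C)=[O:7]`. Here S8 goes to C5 and H7 goes to C6. The C6-H7 and C5-S8 bonds form, and O7-H7 breaks again. Each drawing ends with a double bond between the two carbons, and with S8 bonded to two carbons and now doubly bonded to O7.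

I have three questions. How far has each new bond come at the transition state? How high is each barrier above the shared zero? What tells the two transition states apart?

I need my yardstick for the bonds. By bond order is meant the Wiberg bond order in the IAO basis, by charge the IAO charge, at B3LYP-D3(BJ)/def2-SVP.

I take the path with sulfur on C6. C6-S8 has covered 45% of the way to its product bond order at the transition state of the sulfur at more substituted carbon path. For the hydrogen, C5-H7 has covered 37% of the way to its product bond order. And the bond that breaks at H7? O7-H7 and C5-H7 are about equally far along at the transition state of the sulfur at more substituted carbon path.

Now the path with sulfur on C5. C5-S8 has covered 48% of the way to its product bond order at the transition state of the sulfur at less substituted carbon path. For the hydrogen, C6-H7 has covered 33% of the way to its product bond order. I ask the same thing at H7 here. O7-H7 and C6-H7 are about equally far along at the transition state of the sulfur at less substituted carbon path.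

Where do these saddle points sit along the way? The transition state is early in both paths.

I turn to the energies. Here the level is ωB97M-V/def2-TZVP//B3LYP-D3(BJ)/def2-SVP in the gas phase, energies are told in electronic energy and a barrier is measured from the separated molecules, save where something else is named. How high does each path reach? The barrier in electronic energy above the separated molecules at ωB97M-V/def2-TZVP//B3LYP-D3(BJ)/def2-SVP in the gas phase on the sulfur at more substituted carbon path, 13.1 kcal/mol, and that on the sulfur at less substituted carbon path, 12.8 kcal/mol, are about the same. I want the gap as well. The barrier in electronic energy above the separated molecules at ωB97M-V/def2-TZVP//B3LYP-D3(BJ)/def2-SVP in the gas phase of the sulfur at less substituted carbon path and that of the sulfur at more substituted carbon path lie 0.3 kcal/mol apart, which counts as about the same. Now I settle the verdict. The sulfur at less substituted carbon path and the sulfur at more substituted carbon path lie too close to name a winner.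

I still want what tells the transition states apart. Sulfur is my next stop. The charge on S8 at the transition state of the sulfur at less substituted carbon path, 0.64 e, is more positive than that at the transition state of the sulfur at more substituted carbon path, 0.61 e. Now the two carbons of the old triple bond. With sulfur on C6, the calculation has C5 with a charge of -0.34 e at the transition state of the sulfur at more substituted carbon path and C6 with a charge of -0.04 e. With sulfur on C5, it has C6 with a charge of -0.19 e at the transition state of the sulfur at less substituted carbon path and C5 with a charge of -0.21 e. The oxygen and the moving hydrogen need one sentence. The two paths are about the same in the share of its change in bond order that O7-H7 has made, the charge on O7 and the charge on H7, all at the transition state.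

Then the far side of each path, the products. The reaction energy in electronic energy between the separate, relaxed molecules of the two sides at ωB97M-V/def2-TZVP//B3LYP-D3(BJ)/def2-SVP in the gas phase on the sulfur at more substituted carbon path, -27.8 kcal/mol, is higher than that on the sulfur at less substituted carbon path, -32.0 kcal/mol. One more look at the two barriers closes my check. The barrier in electronic energy above the separated molecules at B3LYP-D3(BJ)/def2-SVP in the gas phase on the sulfur at more substituted carbon path, 6.9 kcal/mol, and that on the sulfur at less substituted carbon path, 7.3 kcal/mol, are about the same.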